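In `C/[CH:3]=[CH:4]/CCC/[CH:7]=[CH:2]/[C:9](C(F)(F)F)=[CH2:6]>>C[C@@H:3]1[CH2:6][C:9](C(F)(F)F)=[CH:2][C@@H:7]2CCC[C@H:4]21`, the groups to look at first are a trifluoromethyl group on C9, an inner carbon of the diene, and a methyl group on C3, one end of the separate alkene.

The step drawn here, read from left to right, is an intramolecular Diels-Alder reaction.

The reactant is a single open-chain triene. Its conjugated diene runs through C7, C2, C9 and C6, with double bonds at C2-C7 and C6-C9. C6 is a plain methylene end, and C2 carries one hydrogen and no other group. The third double bond, C3-C4, stands apart from the diene, and a tether of three methylene groups joins C4 to C7. Each of C4 and C7 carries one hydrogen and that tether, while C3 carries one hydrogen and the methyl group.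

On the product side, C6-C3 and C7-C4 are new bonds. C2-C7, C6-C9 and C3-C4 each drop to a single bond, and C9-C2 rises to a double bond. The product has two rings that share the C7-C4 bond: a cyclohexene made of C3, C6, C9, C2, C7 and C4, and a cyclopentane made of C4, C7 and the three tether carbons. C3, C4 and C7 are stereocentres in the product as drawn.

All energies are electronic energies in the gas phase; both levels are run on one set of geometries, from B3LYP-D3(BJ)/def2-SVP; a reaction energy is the difference between the reactant and the product, each at its lowest located minimum.

For this step the calculation gives a reaction energy of -35.1 kcal/mol at B3LYP-D3(BJ)/def2-SVP and of -38.5 kcal/mol at ωB97M-V/def2-TZVP; that is a shift of -3.4 kcal/mol.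

For this class (360 counted steps), the median shift is -3.7 kcal/mol and eight of ten fall between -4.9 kcal/mol and -2.0 kcal/mol; among those counted, this step lies inside that span.

As to a further step of the class, the class's rule gives its reaction energy at ωB97M-V/def2-TZVP as the one at B3LYP-D3(BJ)/def2-SVP less 3.7 kcal/mol; the margin is 1.7 kcal/mol, as far as that span reaches from the median; what the margin covers is the shift's spread among the counted steps, not the error of either level.

For this step the rule yields -35.1 kcal/mol less 3.7 kcal/mol, that is -38.8 kcal/mol, where ωB97M-V/def2-TZVP gives -38.5 kcal/mol, 0.3 kcal/mol away, inside the margin.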